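`[CH:1]#[N+:7][CH2-:8].COC(OC)[C:5](C)=[CH2:2]`

I have two bonds to make: C1-C5 and C8-C2. The drawing is `[CH:1]#[N+:7][CH2-:8].COC(OC)[C:5](C)=[CH2:2]>>COC(OC)[C@@:5]1(C)[CH:1]=[N:7][CH2:8][CH2:2]1`. Nothing is drawn as breaking outright, yet C5-C2 drops to a single bond. On the left, C1 and C8 are the two ends of a three-atom chain through N7. C5 and C2 are the alkene carbons. C5 carries a methyl group and a dimethoxymethyl group. C2 is a methylene end. So C1 pairs with C5, and C8 pairs with C2. The ring that closes holds five atoms: C1, N7, C8, C2 and C5. In the product, C1 stands double-bonded to N7. That settles the connectivity.

The step drawn here, read from left to right, is a 1,3-dipolar cycloaddition of a nitrile ylide to an alkene.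

Two questions are open. How high is the saddle point between these two molecules? How far does that number differ from level to level?

I fix the structures now. The saddle point and the minima on both sides were optimised at B3LYP-D3(BJ)/def2-SVP. Every other level I use is a single point on those geometries.

I need an energy convention. Unless the sentence names something else, read every energy as electronic energy at B3LYP-D3(BJ)/def2-SVP in the gas phase and every barrier as measured from the separated molecules.

I start at the geometry's own level, with a 5.7 kcal/mol barrier at B3LYP-D3(BJ)/def2-SVP in the gas phase, in electronic energy, above the separated molecules. The whole step comes with a -70.0 kcal/mol reaction energy at B3LYP-D3(BJ)/def2-SVP in the gas phase, in electronic energy, between the separate, relaxed molecules of the two sides.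

Next I change the basis set alone. On those same geometries I get an 8.0 kcal/mol barrier at B3LYP-D3(BJ)/def2-TZVP//B3LYP-D3(BJ)/def2-SVP in the gas phase, in electronic energy, above the separated molecules. For the whole step I note a -64.3 kcal/mol reaction energy at B3LYP-D3(BJ)/def2-TZVP//B3LYP-D3(BJ)/def2-SVP in the gas phase, in electronic energy, between the separate, relaxed molecules of the two sides. I write down the shift: from B3LYP-D3(BJ)/def2-SVP to B3LYP-D3(BJ)/def2-TZVP//B3LYP-D3(BJ)/def2-SVP the barrier, counted from the separated molecules, rises by 2.3 kcal/mol; both barriers are in electronic energy in the gas phase.

Now I keep that basis set and change the functional. Here I get a 6.6 kcal/mol barrier at PBE0-D3(BJ)/def2-TZVP//B3LYP-D3(BJ)/def2-SVP in the gas phase, in electronic energy, above the separated molecules. The step as a whole carries a -75.7 kcal/mol reaction energy at PBE0-D3(BJ)/def2-TZVP//B3LYP-D3(BJ)/def2-SVP in the gas phase, in electronic energy, between the separate, relaxed molecules of the two sides. Again I note the shift: from B3LYP-D3(BJ)/def2-SVP to PBE0-D3(BJ)/def2-TZVP//B3LYP-D3(BJ)/def2-SVP the barrier, counted from the separated molecules, moves by 0.9 kcal/mol: the two values count as about the same; both barriers are in electronic energy in the gas phase.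

Functional and basis set both change in my next choice. The saddle point now stands at a 6.8 kcal/mol barrier at M06-2X/6-311+G(d,p)//B3LYP-D3(BJ)/def2-SVP in the gas phase, in electronic energy, above the separated molecules. For the whole step I have a -75.2 kcal/mol reaction energy at M06-2X/6-311+G(d,p)//B3LYP-D3(BJ)/def2-SVP in the gas phase, in electronic energy, between the separate, relaxed molecules of the two sides. I record this shift as well: from B3LYP-D3(BJ)/def2-SVP to M06-2X/6-311+G(d,p)//B3LYP-D3(BJ)/def2-SVP the barrier, counted from the separated molecules, rises by 1.1 kcal/mol; both barriers are in electronic energy in the gas phase.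

One level remains, with the first basis set under another functional. I find a 7.9 kcal/mol barrier at ωB97X-D/def2-SVP//B3LYP-D3(BJ)/def2-SVP in the gas phase, in electronic energy, above the separated molecules. The whole step comes to a -79.1 kcal/mol reaction energy at ωB97X-D/def2-SVP//B3LYP-D3(BJ)/def2-SVP in the gas phase, in electronic energy, between the separate, relaxed molecules of the two sides. I close the list with the shift: from B3LYP-D3(BJ)/def2-SVP to ωB97X-D/def2-SVP//B3LYP-D3(BJ)/def2-SVP the barrier, counted from the separated molecules, rises by 2.2 kcal/mol; both barriers are in electronic energy in the gas phase.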